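Let us put the drawing on the board: `[CH2:1](NS(N(C)C)(=O)=O)CN1C(=O)N[C@@]2(C1=O)CC2(C)C.C1(=O)[N:9](C(c2c1cccc2)=O)[O:2]>>C1(C)([C@]2(C1)NC(=O)N(C[CH:1]NS(N(C)C)(=O)=O)C2=O)C.c1c2C([N:9](C(=O)c2ccc1)[OH:2])=O`. On the left we have the substrate. C1 is a methylene carbon bonded to a nitrogen that carries a sulfonyl group, and that sulfonyl group carries a dimethylamino group. The other neighbour of C1 is a second methylene, attached to a nitrogen of a five-membered ring with two carbonyl groups. That ring shares one carbon with a three-membered ring bearing two methyl groups. Beside the substrate we draw the phthalimide oxyl, where O2 is bonded to N9 alone and is drawn as a radical. On the right, the former H1 is bonded to O2 and C1 is a carbon radical. So C1-H1 breaks and H1-O2 forms.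

This is a hydrogen atom transfer to the phthalimide N-oxyl radical.

The forecaster had the structures, the bonds that change, the method and the questions, and no number. The forecaster reasoned that the two carbonyl groups should make the oxyl electrophilic. It reasoned that the nitrogen next to C1 could stabilise the developing radical, but it judged that the sulfonyl group would restrain that lone pair. The forecaster thought the second methylene would add a mild inductive withdrawal. It judged that the carbon-hydrogen bond being broken should be somewhat stronger than the oxygen-hydrogen bond being formed. The forecaster concluded that the transition state should be a little late. It expected the forming bond to be slightly shorter than the breaking bond, given the shorter natural length of an oxygen-hydrogen bond. The forecaster pictured free-energy corrections adding some cost at the ordered transition state, and it thought the lost stretching zero-point energy would partly offset this.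

Now we turn to the calculation. Here values are gas-phase free energy (1 atm, 298 K, Grimme's treatment of low modes), counted from the partners' complex. A neural network potential named OrbMol v2 gave both energies and geometries. The potential approximates ωB97M-V/def2-TZVPD. Each electronic energy holds a correction from a small network trained on related steps at the potential's target DFT level.

The step comes with a 10.2 kcal/mol reaction energy, from the first minimum to the last, the products lying together as one complex. For its height we write down a barrier of 17.4 kcal/mol. The blind forecast of 14.0 kcal/mol for the barrier ended up 3.4 kcal/mol too low. The barrier counts from a single conformer and arrangement of the partners, and a lower one may exist.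

Next we draw the geometries. Around O2 the computed structures show N9-O2 of length 1.25 Å in the path's first minimum, an N9-O2 distance of 1.33 Å at the saddle point and an N9-O2 distance of 1.36 Å at the path's product end. Now the bond that breaks. Here the optimised structures give C1-H1 of length 1.09 Å at the reactant end of the path and a C1-H1 distance of 1.29 Å at the transition state. The forecast of 1.30 Å for C1-H1 proved 0.01 Å too long. That leaves the new bond to H1. We note H1-O2 measuring 0.99 Å in the path's last minimum and an H1-O2 distance of 1.29 Å in the transition structure. The guess of 1.20 Å for H1-O2 proved 0.09 Å too short. The thermal terms come from the uncorrected potential.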